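In the pyrone `COC(=O)[c:5]1c(=O)o[cH:8][cH:9][cH:4]1`, C5 carries the ester group and is bonded to the ring carbonyl carbon, while C8 carries a hydrogen and is bonded to the ring oxygen. In the alkene `Br[CH:1]=[CH2:3]`, C1 carries the bromine and C3 is the methylene end.

The step as drawn is `COC(=O)[c:5]1c(=O)o[cH:8][cH:9][cH:4]1.Br[CH:1]=[CH2:3]>>COC(=O)[C@@:5]12C(=O)O[C@@H:8]([CH:9]=[CH:4]1)[CH2:3][C@H:1]2Br`. The step drawn here, read from left to right, is a Diels-Alder reaction of a 2-pyrone with an alkene.

Reading the two sides against each other, C5-C1 forms and C8-C3 forms. C1-C3, C4-C5 and C8-C9 drop to single bonds and C4-C9 rises to a double bond. In the product, C5 and C8 are joined by three bridges: the carbonyl carbon with the ring oxygen, C4 with C9, and C1 with C3.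

The saddle point and the minima on both sides were optimised at B3LYP-D3(BJ)/def2-SVP in the gas phase, and every other level here is a single point on those structures. How high is the barrier at the level of the geometry? For the energies from here on, unless something else is named, an energy here is an electronic energy at B3LYP-D3(BJ)/def2-SVP in the gas phase, and a barrier is counted from the separated molecules. The step faces a 14.3 kcal/mol barrier in electronic energy above the separated molecules at B3LYP-D3(BJ)/def2-SVP in the gas phase.

What do the single points make of this saddle point? The calculation finds an 18.5 kcal/mol barrier in electronic energy above the separated molecules at B3LYP-D3(BJ)/def2-TZVP//B3LYP-D3(BJ)/def2-SVP in the gas phase. The remaining single point gives a 26.3 kcal/mol barrier in electronic energy above the separated molecules at B3LYP/6-31G(d)//B3LYP-D3(BJ)/def2-SVP in the gas phase.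

What separates the two sides of the step in energy? The step has a reaction energy in electronic energy between the separate, relaxed molecules of the two sides at B3LYP-D3(BJ)/def2-SVP in the gas phase that comes to -27.8 kcal/mol. The first single point yields a reaction energy in electronic energy between the separate, relaxed molecules of the two sides at B3LYP-D3(BJ)/def2-TZVP//B3LYP-D3(BJ)/def2-SVP in the gas phase that comes to -21.3 kcal/mol. The second yields a reaction energy in electronic energy between the separate, relaxed molecules of the two sides at B3LYP/6-31G(d)//B3LYP-D3(BJ)/def2-SVP in the gas phase that comes to -16.9 kcal/mol.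

How large is each shift in the barrier against the level of the geometry? Taking the single points in turn, set against B3LYP-D3(BJ)/def2-SVP, B3LYP-D3(BJ)/def2-TZVP//B3LYP-D3(BJ)/def2-SVP raises the barrier, counted from the separated molecules, by 4.2 kcal/mol, both in electronic energy in the gas phase. For the other one, set against B3LYP-D3(BJ)/def2-SVP, B3LYP/6-31G(d)//B3LYP-D3(BJ)/def2-SVP raises the barrier, counted from the separated molecules, by 12.0 kcal/mol, both in electronic energy in the gas phase. Outside that comparison, ωB97M-V/def2-TZVP, which benchmarks usually find more accurate, gives this step a barrier of 18.6 kcal/mol and a reaction energy of -32.9 kcal/mol on the same geometries.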